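The forecaster could see the two drawn structures, the bonds that change and the level of the calculation, and it could see no number from that calculation. The drawing runs `CCC[C:5](=[O:3])[N:4](C)[SiH:2](C)C>>CCC/[C:5]([O:3][SiH:2](C)C)=[N:4]\C`. As drawn, from left to right, this step is a 1,3-shift of a silyl group from nitrogen to oxygen.

Start with what a chemist reads off the page. On the left, Si2 is bonded to N4, and Si2 also carries two methyl groups and one hydrogen. N4 carries a methyl group and the carbonyl carbon C5, and C5 carries the propyl chain and the doubly bonded O3. On the right, Si2 is bonded to O3, and N4 is doubly bonded to C5, with the same methyl and propyl groups in place. So the Si2-N4 bond breaks and the Si2-O3 bond forms. In the same step N4-C5 rises to a double bond and C5-O3 drops to a single bond. The silyl group has to travel from nitrogen to oxygen across C5.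

The forecaster pictured a cyclic transition state with Si2 bonded to both N4 and O3 and with C5 in the ring. It reasoned that silicon would tolerate five neighbours well. The forecaster reasoned that the hydrogen on Si2 would ease the approach of O3. The ring should force a narrow oxygen-silicon-nitrogen angle, and the forecaster concluded that this awkward geometry would set the height of the barrier. Silicon shifts were expected to pass through rather symmetric structures, and the forecaster judged the transition state to be central. It expected Si2 to stand roughly between the two heteroatoms. The forecaster expected the Si2-N4 bond to be stretched from its normal length, and it expected the Si2-O3 bond to be long at that point. It guessed a figure for each distance and for the barrier.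

The calculation takes over from here, and the height of the climb comes first. What follows is electronic energy at B3LYP-D3(BJ)/def2-TZVP on geometries from B3LYP-D3(BJ)/def2-SVP in the gas phase, with each barrier counted from the minimum at the reactant end of the path, wherever nothing else is named. The path runs in one stage, and the saddle point has a single imaginary frequency of 188i cm-1. Does a continuum medium shift the height of the climb? For toluene, the barrier, counted from the reactant at its lowest located minimum, moves by 0.3 kcal/mol on the way from the gas phase into the SMD (solvation model based on density) continuum model of toluene, at B3LYP-D3(BJ)/def2-SVP, in electronic energy: the two values count as about the same. For acetonitrile, the barrier, counted from the reactant at its lowest located minimum, moves by 0.3 kcal/mol on the way from the gas phase into the SMD (solvation model based on density) continuum model of acetonitrile, at B3LYP-D3(BJ)/def2-SVP, in electronic energy: the two values count as about the same. Now the height itself, across the methods used. The barrier in electronic energy above the minimum at the reactant end of the path in the gas phase, always with the saddle point and the minima on both sides as optimised at B3LYP-D3(BJ)/def2-SVP, comes to 17.3 kcal/mol at B3LYP-D3(BJ)/def2-SVP, 15.1 kcal/mol at B3LYP/6-31G(d), 18.6 kcal/mol at M06-2X/6-311+G(d,p), 14.6 kcal/mol at PBE0-D3(BJ)/def2-TZVP and 16.3 kcal/mol at B3LYP-D3(BJ)/def2-TZVP. The blind forecast of 25.0 kcal/mol for the barrier in electronic energy above the minimum at the reactant end of the path at B3LYP-D3(BJ)/def2-TZVP//B3LYP-D3(BJ)/def2-SVP in the gas phase turned out 8.7 kcal/mol too high.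

Next come the two bonds at silicon, beginning with the one that is lost. The path opens with Si2-N4 measuring 1.80 Å at the reactant end of the path. Then comes Si2-N4 measuring 2.05 Å at the transition state. The forecast of 2.10 Å for Si2-N4 turned out 0.05 Å too long, which counts as a hit. The oxygen side is read from the other end, with Si2-O3 measuring 1.72 Å at the product end of the path. Going back along the path, the calculation has Si2-O3 measuring 1.94 Å at the transition state. The forecast of 2.00 Å for Si2-O3 turned out 0.06 Å too long, which counts as a hit.

Bond orders and charges give a second view of the same structure. By bond order is meant the Wiberg bond order in the IAO basis, by charge the IAO charge, at B3LYP-D3(BJ)/def2-SVP. Around silicon the structure shows a bond order of 0.44 for Si2-O3 at the transition state and a bond order of 0.44 for Si2-N4. Across C5 it shows a bond order of 1.56 for N4-C5 and a bond order of 1.27 for C5-O3. Si2 has 1.05 e on Si2 at the reactant end of the path and then 1.08 e on Si2 at the transition state. N4 has -0.43 e on N4 at the reactant end of the path and then -0.34 e on N4 at the transition state. O3 has -0.51 e on O3 at the reactant end of the path and then -0.55 e on O3 at the transition state.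

How far have the bonds come? Si2-O3 stands at 60% of its change in bond order, and Si2-N4 stands at 46% of its change in bond order. The two forming and breaking bonds have made 53% of their change in bond order on average. In the motion across the saddle point, Si2-O3 makes up 51% of the stretching of the two forming and breaking bonds in the imaginary mode, and Si2-N4 makes up 49% of the stretching of the two forming and breaking bonds in the imaginary mode. The structure has a synchronicity of 0.87 at the transition state. The blind forecast that the transition state would be central holds: the transition state is central.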